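I begin with the bonds to be made, and I read them off the drawn reaction: `COC(=O)[N:4]=[N+:6]=[N-:5].C[C:8](C)=[CH:2]C(=O)C(F)(F)F>>COC(=O)[N:4]1[N:6]=[N:5][C:8](C)(C)[C@H:2]1C(=O)C(F)(F)F`. N4-C2 forms and N5-C8 forms. Nothing is drawn as breaking outright. N4-N6 drops to a single bond, and C2-C8 drops to a single bond.

Now the partners, one at a time. The azide `COC(=O)[N:4]=[N+:6]=[N-:5]` carries a methoxycarbonyl group on N4. N5 is its terminal nitrogen, and N6 stands between them. In the drawing N6 has a formal plus charge and N5 a formal minus charge. The other partner is `C[C:8](C)=[CH:2]C(=O)C(F)(F)F`. C2 and C8 share its double bond. C2 holds one hydrogen and the trifluoroacetyl group. C8 holds two methyl groups.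

The azide has two ends and the double bond has two ends, so the ends can pair in a second way: `COC(=O)[N:4]=[N+:6]=[N-:5].C[C:8](C)=[CH:2]C(=O)C(F)(F)F>>COC(=O)[N:4]1[N:6]=[N:5][C@@H:2](C(=O)C(F)(F)F)[C:8]1(C)C`. Here N4-C8 forms and N5-C2 forms. N4-N6 drops to a single bond here as well, and C8-C2 drops to a single bond.

I name the two paths by the partner of C2. In `COC(=O)[N:4]1[N:6]=[N:5][C:8](C)(C)[C@H:2]1C(=O)C(F)(F)F` C2 is bonded to the substituted nitrogen N4. That is the substituted-nitrogen path. In `COC(=O)[N:4]1[N:6]=[N:5][C@@H:2](C(=O)C(F)(F)F)[C:8]1(C)C` C2 is bonded to the terminal nitrogen N5. That is the terminal-nitrogen path. Each product holds a ring of five atoms, N4, N6, N5, C8 and C2, and the formal charges of the azide are gone. Only the sequence around the ring differs.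

So three things are open. How far have the new bonds come at each transition state? How high is each barrier? What sets the two transition states apart?

I take the substituted-nitrogen path. At its transition state the reacting atoms form a ring of five atoms. The shape is s-cis: the non-reacting carbonyl group on C2 has its oxygen on the same side of its bond to C2 as the double bond C2-C8. The optimised structure has N4-C2 at 2.13 Å and N5-C8 at 2.02 Å at the transition state of the trifluoroacetyl-bearing carbon at substituted nitrogen path. To say how far those bonds have come, I need a yardstick: the bond orders are of Wiberg's kind, in the IAO basis, at B3LYP-D3(BJ)/def2-SVP. On average the two forming bonds stand at 39% of their change in bond order at the transition state of the trifluoroacetyl-bearing carbon at substituted nitrogen path. For the balance of the two bonds, the calculation gives a synchronicity of 0.88 at the transition state of the trifluoroacetyl-bearing carbon at substituted nitrogen path.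

Now the terminal-nitrogen path. The reacting atoms again form a ring of five atoms, and the shape is again s-cis, with the double bond now written C8-C2. The saddle point here has N4-C8 at 2.07 Å and N5-C2 at 2.22 Å at the transition state of the trifluoroacetyl-bearing carbon at terminal nitrogen path. On average the two forming bonds stand at 36% of their change in bond order. The balance of the two bonds comes out as a synchronicity of 0.93 at the transition state of the trifluoroacetyl-bearing carbon at terminal nitrogen path.

The geometry is done. Now the heights. Unless the sentence names something else, read every energy as electronic energy at ωB97M-V/def2-TZVP on geometries from B3LYP-D3(BJ)/def2-SVP in the gas phase and every barrier as measured from the separated molecules. With the two transition states side by side, going from the trifluoroacetyl-bearing carbon at substituted nitrogen path to the trifluoroacetyl-bearing carbon at terminal nitrogen path lowers the barrier in electronic energy above the separated molecules at ωB97M-V/def2-TZVP//B3LYP-D3(BJ)/def2-SVP in the gas phase by 4.2 kcal/mol, from 23.5 kcal/mol to 19.3 kcal/mol. The trifluoroacetyl-bearing carbon at terminal nitrogen path is favoured over the trifluoroacetyl-bearing carbon at substituted nitrogen path, of the paths computed.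

What sets the two apart? I go one question at a time. Where does each transition state stand on its path? The transition state is early in both paths. How do the forming bonds compare in their mean progress? The mean share of their change in bond order that the two forming bonds have made at the transition state of the trifluoroacetyl-bearing carbon at substituted nitrogen path, 39%, and that at the transition state of the trifluoroacetyl-bearing carbon at terminal nitrogen path, 36%, are about the same. Within the terminal-nitrogen path, how do its two new bonds stand against each other? At the transition state of the trifluoroacetyl-bearing carbon at terminal nitrogen path, N4-C8 and N5-C2 are about equally far along. In distance, N5-C2 at the transition state of the trifluoroacetyl-bearing carbon at terminal nitrogen path, 2.22 Å, is longer than N4-C8, 2.07 Å.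

Then the products. How do the two reaction energies compare? The reaction energy in electronic energy between the separate, relaxed molecules of the two sides at ωB97M-V/def2-TZVP//B3LYP-D3(BJ)/def2-SVP in the gas phase on the trifluoroacetyl-bearing carbon at substituted nitrogen path, -27.1 kcal/mol, is lower than that on the trifluoroacetyl-bearing carbon at terminal nitrogen path, -23.8 kcal/mol.

One last look, with the method that made the geometries. The barrier in electronic energy above the separated molecules at B3LYP-D3(BJ)/def2-SVP in the gas phase on the trifluoroacetyl-bearing carbon at terminal nitrogen path, 11.8 kcal/mol, is lower than that on the trifluoroacetyl-bearing carbon at substituted nitrogen path, 15.2 kcal/mol.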